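The case under discussion is the step `C1(=O)[C@H]2N(CCN(C(=O)N(C[CH:5]=[CH2:8])c3[c:7]cnn3-c3ccccc3)C2)CC(N1[C@H]1C[C@@H]1c1ccccc1)=O>>C1[C@@H]([C@H]1c1ccccc1)N1C(=O)[C@H]2N(CCN(C(=O)N3c4n(-c5ccccc5)nc[c:7]4[CH2:8][CH:5]C3)C2)CC1=O`. On the left, C7 is the radical carbon of a pyrazole ring that carries a phenyl group on nitrogen. The ring carbon next to C7 bears a urea nitrogen, and that nitrogen also carries the allyl group, whose alkene consists of C5 and the unsubstituted terminal carbon C8. The urea carbonyl group links this nitrogen to a fused bicyclic unit. One new bond is drawn: C8-C7 forms, C8-C5 becomes single, and the radical centre appears at C5. The drawing shows an attack of an aryl radical on an allyl group that makes a six-membered ring.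

From these structures the forecaster reasoned that a very reactive radical forming a strong bond should give a strongly exothermic step with an early transition state. Attack on the unsubstituted terminal carbon was thought to be easy. The forecaster argued that the tether would raise the barrier. It reasoned that the alkene would have to fold back to reach the radical orbital, and that the urea nitrogen would have to twist against the phenyl and carbonyl groups on either side. Freezing the rotations of the allyl arm was expected to add a further cost in free energy. For C8-C7 the forecaster reasoned that the tether and the reactivity of the radical would hold the separation in the ordinary range for additions of this kind.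

The reactant has C8-C5 of length 1.32 Å at the start of the path. The optimised saddle point shows C8-C7 measuring 2.40 Å in the transition state, alongside C8-C5 measuring 1.34 Å in the transition state. The guess of 2.32 Å for C8-C7 is 0.08 Å shorter than the calculated value.

Now the energetics: the measure is gas-phase free energy (298 K and 1 atm, low modes after Grimme), from the path's first minimum. The origin of both energies and geometries is the neural network potential OrbMol v2. For this ring closure the calculation finds a 4.5 kcal/mol barrier. The blind guess of 8.0 kcal/mol for the barrier lies 3.5 kcal/mol over the calculated value. The barrier belongs to a single initial conformer.

The product has a C8-C7 distance of 1.50 Å at the product end and C8-C5 measuring 1.50 Å at the product end of the path. The energy balance of the step is a -43.4 kcal/mol reaction energy between the two end minima. The potential mimics ωB97M-V in def2-TZVPD.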